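Which bonds change when the bridged lactone loses carbon dioxide in the step `C=CC[C@H]1C[C@@H:5]2[CH:6]=[CH:8][C@@:9]1(C(=O)OC)[C:4](=O)[O:1]2>>C=CC[C@H]1C[CH:5]=[CH:6][CH:8]=[C:9]1C(=O)OC.O=[C:4]=[O:1]`, and how high is the barrier of that step?

C9-C4 breaks, C5-O1 breaks, and no new bond appears between atoms that were apart. The other four entries are changes of order, and the reactant shows where they come from. Its carbocycle has six members: C5, C6, C8, C9, the carbon that bears the allyl group, and a methylene carbon. C5 and C9 are the bridgeheads of the bicycle. One bridge between them is the lactone unit, O1 and C4, with C4 as the carbonyl carbon. C9 has four carbon neighbours: C8, C4, the ester carbon and the allyl-bearing ring carbon. C5 has O1, C6, the methylene carbon and one hydrogen. C8-C6 is the one double bond of the carbocycle as drawn.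

The atoms C9, C8, C6, C5, O1 and C4 are joined in a single six-membered ring of the drawn reactant. Around that ring every bond changes. C9-C8 rises to a double bond. C6-C5 rises to a double bond. C8-C6 drops to a single bond. O1-C4 rises to a double bond. C4 keeps its carbonyl oxygen, so C4 and O1 leave as carbon dioxide with two carbon-oxygen double bonds. What remains is a conjugated cyclohexadiene with the ester group on C9, at one end of the diene. The allyl group stays on the ring carbon next to C9, and the methylene carbon stays saturated.

Each number in a solvent rests on single points at the gas-phase geometries, in electronic energy at B3LYP-D3(BJ)/def2-SVP, and is set against the gas phase; the barrier is counted from the minimum at the reactant end of the path; up to 0.5 kcal/mol counts as about the same. The calculation gives this loss of carbon dioxide a barrier of 28.6 kcal/mol in the gas phase. Acetonitrile lowers the barrier by 1.7 kcal/mol in the conductor-like model and lowers it by 1.4 kcal/mol in SMD. Toluene lowers the barrier by 0.8 kcal/mol in the conductor-like model and lowers it by 0.6 kcal/mol in SMD. Acetonitrile leaves the barrier 0.9 kcal/mol below where toluene leaves it, both in the conductor-like model. By charge is meant the IAO charge. The labelled atoms as drawn are the bridgehead carbons C5 and C9, the ring alkene carbons C6 and C8, the lactone carbonyl carbon C4 and the lactone ring oxygen O1; at them C9-C4 breaks, C5-O1 breaks, C9-C8 rises to a double bond, C6-C5 rises to a double bond, O1-C4 rises to a double bond, and C8-C6 drops to a single bond. At the transition state the labelled atoms bear about as much charge, signs aside, as at the reactant end of the path. Of every 100 steps computed alike whose labelled atoms bear about as much charge, signs aside, at the transition state, acetonitrile in the conductor-like model lowers the barrier in 47, leaves it about the same in 35 and raises it in 18: this step is one of the 47 with the lower barrier; in SMD acetonitrile lowers this step's barrier. B3LYP-D3(BJ)/def2-SVP puts this step's gas-phase barrier too low: on the same geometries ωB97M-V/def2-TZVP gives 35.6 kcal/mol.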